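In `C[N:7]1[C@H:4]2[C@H]3C[C@@H:5]1[C@H:9]32>>C/[N:7]=[CH:5]\CC1[CH:4]=[CH:9]1`, a methyl group sits on N7, while C4, C5 and C9 each bear one hydrogen and no other substituent. The bonds that change in this step: a carbon-carbon bond breaks, a carbon-nitrogen bond breaks, a carbon-carbon single bond becomes a double bond and a carbon-nitrogen single bond becomes a double bond; the members of its class, steps that start from one molecule, drawn from two public data sets and recomputed here, share this pattern. Membership goes by the changing bonds and by which of them share an atom, not by what else the molecule bears; the largest member has 9 non-hydrogen atoms. The reactant is a saturated cage of five carbons and one nitrogen. C4 and C9 belong to a three-membered carbon ring, and its third member, a carbon without a label, is joined to a methylene group that is joined in turn to C5. N7 and C9 are each bonded to both C4 and C5. C5-C9 breaks and N7-C4 breaks, so the cage opens. C4-C9 rises to a double bond and N7-C5 rises to a double bond. At the transition state N7, C4, C9 and C5 form a ring of four atoms. New in the product are a cyclopropene, whose double bond joins C4 and C9, each bearing one hydrogen, and an imine, in which N7 bears the methyl group and C5 bears one hydrogen and the methylene group. In this class one molecule passes through the saddle point; its barriers here are measured from the minimum at the reactant end of the path, at B3LYP-D3(BJ)/def2-SVP, gas phase, on that level's own geometries and harmonic frequencies. The zero-point energy is the vibrational energy left at absolute zero; the saddle point's share less the starting point's is added to the electronic barrier. The electronic barrier of this step, 88.5 kcal/mol, becomes 84.6 kcal/mol with zero-point energy: the correction amounts to -3.9 kcal/mol. -3.1 kcal/mol is the median correction over 77 of the class's steps, and -3.9 kcal/mol to -1.9 kcal/mol holds four in five of them; the step told here lies at the lower end of that range. For a further step of the class: its electronic barrier less 3.1 kcal/mol, margin 1.2 kcal/mol: enough in at least four of five counted steps. On this step the rule predicts 85.4 kcal/mol, the calculation finds 84.6 kcal/mol, 0.8 kcal/mol away, inside the margin.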